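The bonds to be made and broken stand in the drawing `CO[CH:7](OC)[c:8]1[n:9][o:4][c:2](=O)[o:5]1>>CO[CH:7](OC)[N:9]=[C:8]=[O:5].O=[C:2]=[O:4]`: C7-N9 forms, C7-C8 breaks, and the ring opens as N9-O4 and C2-O5 break. The reactant is a neutral molecule built around a five-membered ring of C8, N9, O4, C2 and O5. Going round this ring, N9 is joined to C8 and O4, and O5 is joined to C2 and C8. C2 stands between the two ring oxygens O4 and O5 and carries a third oxygen as a carbonyl group outside the ring. N9 has no substituent. C8 is the one ring atom with a carbon substituent, C7. This C7 is a saturated carbon that bears one hydrogen and two methoxy groups, and it is the carbon that moves from C8 to N9. Neither product contains a ring. One product is carbon dioxide, in which O4-C2 rises to a double bond. The other is an isocyanate: C7 now bears N9, and C8-O5 rises to a double bond, which leaves C8 bound to N9 and O5 alone. This reaction's class has a card (a summary in numbers, counted over reactions of one class), which rests on 49 reactions of our own computing; each is, as drawn, a loss of carbon dioxide from a dioxazolone to an isocyanate (the Lossen type); these reactions all start from 3-methyl-1,4,2-dioxazol-5-one, or a 1,4,2-dioxazol-5-one whose position 3 is bound to a saturated CH group or a saturated carbon without hydrogen. Energies are electronic energies at ωB97M-V/def2-TZVP//B3LYP-D3(BJ)/def2-SVP in the gas phase; a barrier counts from the minimum at the reactant end of the path. The card's barriers: median 41.8 kcal/mol; eight in ten from 40.3 kcal/mol to 44.0 kcal/mol. On its own members, one left out at a time, the card's estimate errs by 1.5 kcal/mol on the mean and stays within two kcal/mol for 80% of them. The estimate for this reaction is 41.8 kcal/mol: the median of the members beside it. Computed, this reaction's barrier comes to 40.3 kcal/mol. This barrier lies at the lower edge of the span in which eight of ten of the card's barriers lie, within 0.1 kcal/mol of that end. The estimate is 1.5 kcal/mol too high; this miss is about as large as the card's mean error, 1.5 kcal/mol. At the saddle point, for C7-N9 eight of ten of the card's reactions have 2.22 Å to 2.30 Å, the card estimates 2.24 Å, and the calculation gives 2.37 Å; for C7-C8 eight of ten of the card's reactions have 1.57 Å to 1.63 Å, the card estimates 1.59 Å, and the calculation gives 1.69 Å; for N9-O4 eight of ten of the card's reactions have 1.91 Å to 1.96 Å, the card estimates 1.94 Å, and the calculation gives 1.95 Å; for C2-O5 eight of ten of the card's reactions have 2.13 Å to 2.20 Å, the card estimates 2.17 Å, and the calculation gives 1.97 Å.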